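The chain of three nitrogens `C/[N:5]=[N+:1](\C)[N-:9]C` carries a methyl group on each nitrogen, with a formal positive charge on N1 and a formal negative charge on N9. In one member it meets the alkene `C=CC`, in the other the alkene `C=C[Se]C`; the first case is drawn as `C/[N:5]=[N+:1](\C)[N-:9]C.C[CH:3]=[CH2:6]>>C[N:5]1[N:1](C)[N:9](C)[C@@H:3](C)[CH2:6]1`. N5 bonds to the methylene end C6 and N9 bonds to C3, and the product is a ring of five atoms, three nitrogens and two carbons. The one change is the group on C3, methyl in one member and methylseleno in the other. C3 itself gains a bond, so the varied group stands directly on a reacting atom.

The forecaster reasoned that a dipole of three methylated nitrogens would donate charge into the empty orbital of the alkene. It expected the methyl group to raise that orbital slightly, and it expected the methylseleno group to pull that orbital down. The forecaster expected the methylseleno member to have the lower barrier, and it guessed a size for the gap.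

Barriers are counted from the separated molecules; unless something else is named they are given in electronic energy, in the gas phase, at ωB97M-V/def2-TZVP//B3LYP-D3(BJ)/def2-SVP. The blind forecast that the methylseleno member would have the lower barrier holds: the barrier in electronic energy above the separated molecules at ωB97M-V/def2-TZVP//B3LYP-D3(BJ)/def2-SVP in the gas phase for the methyl member, 20.6 kcal/mol, is higher than that for the methylseleno member, 18.2 kcal/mol. On the size of that difference, the blind forecast of 2.0 kcal/mol for the gap by which the methylseleno member would lie below the other, both barriers taken in electronic energy above the separated molecules at ωB97M-V/def2-TZVP//B3LYP-D3(BJ)/def2-SVP in the gas phase, came out 0.4 kcal/mol too small, which counts as a hit. In the calculation, the barrier in electronic energy above the separated molecules at ωB97M-V/def2-TZVP//B3LYP-D3(BJ)/def2-SVP in the gas phase of the methylseleno member lies 2.4 kcal/mol below that of the methyl member.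

The reacting atoms form a ring of five atoms at each transition state, endo in both members. The varied group stands on C3. The next bond to ask about is N9-C3. The methyl member shows N9-C3 at 2.14 Å at the transition state of the methyl member, and the methylseleno member shows N9-C3 at 2.17 Å at the transition state of the methylseleno member. The bond at the methylene end comes next. N5-C6 at the transition state of the methyl member, 2.10 Å, is longer than that bond at the transition state of the methylseleno member, 2.03 Å. Inside each member the two distances differ as well: N5-C6 at the transition state of the methyl member, 2.10 Å, is shorter than N9-C3, 2.14 Å, and N5-C6 at the transition state of the methylseleno member, 2.03 Å, is shorter than N9-C3, 2.17 Å.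

How far each bond has come needs a measure: the bond orders are of Wiberg's kind, in the IAO basis, at B3LYP-D3(BJ)/def2-SVP. At the transition state of the methyl member, N5-C6 and N9-C3 are about equally far along. The two members are about the same in the share of its change in bond order that N5-C6 has made and the share of its change in bond order that N9-C3 has made, all at the transition state, and the transition state is central in both members. At the end of the step, the reaction energy in electronic energy between the separate, relaxed molecules of the two sides at ωB97M-V/def2-TZVP//B3LYP-D3(BJ)/def2-SVP in the gas phase for the methylseleno member, -34.6 kcal/mol, is lower than that for the methyl member, -32.5 kcal/mol. A second pair of barriers stands beside these: the barrier in electronic energy above the separated molecules at B3LYP-D3(BJ)/def2-SVP in the gas phase for the methylseleno member, 13.1 kcal/mol, is lower than that for the methyl member, 15.9 kcal/mol.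

Does the N5-C6 distance go along with the barrier here?

In this pair the lower barrier in electronic energy above the separated molecules at ωB97M-V/def2-TZVP//B3LYP-D3(BJ)/def2-SVP in the gas phase goes with the shorter N5-C6 distance at the transition state.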